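`O=[C:6]=[CH:8]Br.FC(F)(F)c1cccc([CH:2]=[O:1])c1>>O=[C:6]1[C@H:8](Br)[C@@H:2](c2cccc(C(F)(F)F)c2)[O:1]1`

`O=[C:6]=[CH:8]Br.Clc1ccccc1[CH:2]=[O:1]>>O=[C:6]1[C@H:8](Br)[C@@H:2](c2ccccc2Cl)[O:1]1`

The two reactions shown share their class: either one, taken from left to right as drawn, is a [2+2] cycloaddition of a ketene with a carbonyl compound to a beta-lactone.

Both the 3-(trifluoromethyl)phenyl member and the 2-chlorophenyl member take the same ketene on the left-hand side: C6 is doubly bonded to its own oxygen and to C8, and C8 carries the bromine. Beside the ketene stands an aryl aldehyde, with C2 as the aldehyde carbon and O1 as its oxygen. The right-hand side of each reaction is one molecule, and that molecule holds a four-membered ring. Going round that ring, the atoms are C6, C8, C2 and O1.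

The bond changes are shared by both members. Two bonds form: C8-C2 and C6-O1. C8-C6 drops to a single bond, and C2-O1 drops to a single bond.

The one group changed from member to member is the aryl ring on C2. On the left-hand side it sits directly on C2, an atom whose bonds change, as part of the aldehyde. On the right-hand side it sits directly on C2 again, now a ring atom bonded to both C8 and O1. The 3-(trifluoromethyl)phenyl member has its trifluoromethyl group two ring carbons along from the aryl carbon attached to C2. The 2-chlorophenyl member has its chlorine on the ring carbon right next to that aryl carbon.

What is compared throughout is the electronic reaction energy at B3LYP-D3(BJ)/def2-SVP; the four numbers rest on the structures optimised in the gas phase; for both members the reaction energy is taken between the separate, relaxed molecules of the two sides, right-hand side less left-hand side; which member has the lower, that is the more negative, reaction energy is said only for differences above 1.0 kcal/mol.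

In the gas phase, -31.7 kcal/mol is computed as the reaction energy of the 3-(trifluoromethyl)phenyl member, -33.8 kcal/mol as that of the 2-chlorophenyl member; the two differ by 2.1 kcal/mol, with the 2-chlorophenyl member the lower.

The 3-(trifluoromethyl)phenyl member has a reaction energy of -31.8 kcal/mol in a conductor-like polarizable continuum model of toluene, the 2-chlorophenyl member one of -33.9 kcal/mol; the 2-chlorophenyl member's reaction energy is the lower of the two, by 2.1 kcal/mol.

Run the 2-chlorophenyl member's reaction forwards and the 3-(trifluoromethyl)phenyl member's backwards, on paper: the energy of that exchange is the 2-chlorophenyl member's reaction energy less the 3-(trifluoromethyl)phenyl member's.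

From the gas phase to the conductor-like model of toluene, -0.1 kcal/mol is the shift of the 3-(trifluoromethyl)phenyl member's reaction energy and -0.1 kcal/mol that of the 2-chlorophenyl member's: the difference stays at -2.1 kcal/mol, the same to the tenth.

From 357 reactions of this class 461 pairs were formed and counted: a reaction energy shifts by 0.2 kcal/mol in the median, a difference by 0.2 kcal/mol (sizes only); eight in ten differences change by 0.4 kcal/mol at most; of 393 pairs with a lower member in the gas phase, that member is still the lower in the conductor-like model of toluene in 387, the other one in none, and the call is too close in 6; that count includes this pair.

In the case of one more pair from this class, take the difference in the conductor-like model of toluene to be its value in the gas phase: within 0.4 kcal/mol of that value eight times out of ten; in 387 of the 393 ranked pairs the lower member stays the same; in this class one reaction energy alone shifts no more than a difference changes: 0.2 kcal/mol against 0.2 kcal/mol in the median; the accuracy of the continuum model is not what these counts test.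

The rule holds exactly here: the difference is the same to the tenth at both settings; and the 2-chlorophenyl member keeps the lower reaction energy from the gas phase to the conductor-like model of toluene.

How often such an estimate holds was counted on some computed cases of the class; for further cases it may hold less often.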